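At the reactant end of the path I see two separate molecules, each with its bonds as drawn. The molecule `C[C:4](C)=[O+:9][O-:1]` is built on a chain of C4, O9 and O1: C4 carries two methyl groups and is double-bonded to O9, O9 has a formal positive charge, and O1 at the end of the chain has a formal negative charge. The molecule `Clc1ccccc1C[SH:3]` has S3 bonded to H3 and to a methylene group, and that methylene sits on a benzene ring with a chlorine on the adjacent ring carbon. The step drawn here, read from left to right, is an addition of the S-H bond of a single thiol molecule across a carbonyl oxide, computed in the gas phase.

The molecule drawn on the right is `C[C:4](C)([O:9][OH:1])[S:3]Cc1ccccc1Cl`. There C4 carries S3 and O9, O9 is singly bonded to O1, and O1 carries the former H3. Two bonds form, C4-S3 and O1-H3, and one breaks, S3-H3. C4-O9 drops to a single bond. So H3 has to move from S3 to O1, and S3 has to end up on C4. Three things stay open for me: the place of the transition state, its height, and the timing of the bond changes.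

Unless the sentence names something else, read every energy as electronic energy at B3LYP-D3(BJ)/def2-SVP in the gas phase and every barrier as measured from the complex of the two partners. Bond orders are Wiberg bond orders in the IAO basis.

The atoms to watch on the climb are C4, S3, O1 and H3. 24% of the way along the stretch of the path in which the bonds change, the electronic energy at B3LYP-D3(BJ)/def2-SVP in the gas phase lies 3.6 kcal/mol above the complex of the two partners; C4-S3 measures 2.72 Å (bond order 0.21), O1-H3 measures 1.45 Å (0.27), S3-H3 measures 1.49 Å (0.69).

Where does the transition state lie? The transition state lies at 26% of the stretch of the path in which the bonds change. How high is it? The calculation finds a barrier of 3.6 kcal/mol in electronic energy above the complex of the two partners at B3LYP-D3(BJ)/def2-SVP in the gas phase, with a barrier of 5.3 kcal/mol in electronic energy above the complex of the two partners at ωB97M-V/def2-TZVP//B3LYP-D3(BJ)/def2-SVP in the gas phase right beside it. How far have the bonds come there? The three forming and breaking bonds have made 28% of their change in bond order at the transition state, on average: by that measure (under 40% early, over 60% late) it is early; where it lies on the way, in per cent of the stretch, is another measure.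

Do O1-H3 and S3-H3 change together, or one after the other? Along the path O1-H3 and S3-H3 change together. And how do those two stand at the transition state? At the transition state, O1-H3 and S3-H3 are about equally far along. Where along the stretch is each of the three bonds half changed? O1-H3 is half changed at 30% of the stretch of the path in which the bonds change, S3-H3 is half changed at 31% of that stretch, and C4-S3 is half changed at 38% of that stretch. The path runs in one stage.

Back to C4, S3, O1 and H3 at a second place on the path. 49% of the way along the stretch of the path in which the bonds change, the electronic energy at B3LYP-D3(BJ)/def2-SVP in the gas phase lies 4.5 kcal/mol below the complex of the two partners; C4-S3 measures 2.52 Å (bond order 0.56), O1-H3 measures 1.03 Å (0.68), S3-H3 measures 1.95 Å (0.23).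

From the point at 49% of that stretch the energy has 21.7 kcal/mol yet to fall to the minimum at the product end of the path. The step as drawn comes out with a reaction energy of -26.2 kcal/mol in electronic energy between the minima at the two ends of the path at B3LYP-D3(BJ)/def2-SVP in the gas phase.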